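The forecaster thought first of a ring closure in one kinetic step, in which a four-carbon chain meets a two-carbon unit. The drawn structures say this much: partner A is `[CH2:1]=[CH:5][C:4](=[CH2:3])C(F)(F)F`, which bears C1, C3, C4 and C5, and partner B is `[CH2:6]=[CH:2][N+](=O)[O-]`, which bears C2 and C6. In partner A the chain runs from C3 through C4 and C5 to C1, and C4 carries the trifluoromethyl group. In partner B the nitro group stands on C2, and C6 is a methylene end. Two bonds form, C1-C6 and C3-C2, and the product is a six-membered ring.

Which of the two new bonds would be the shorter one at the saddle point? The forecaster reasoned that the nitro group pulls electron density out of the alkene and leaves C6 as its poorest site. It reasoned that the trifluoromethyl group depletes the neighbouring terminus C3, so that the remote terminus C1 should be the better donor. The forecaster concluded that C1 would pair with C6 and that C1-C6 should be clearly shorter than C3-C2.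

How high would the climb be? The forecaster argued that the nitroalkene is a very reactive partner, which should keep the barrier down. It thought that the trifluoromethyl group would work the other way by weakening the donor character of the diene. The forecaster judged that the exo arrangement would forgo whatever help the nitro group might lend.

Where on the path would the saddle point lie? The forecaster reasoned that the forming bonds would still be long and the diene only partly converted, so it expected an early transition state.

Now the geometry. The optimised saddle point, a ring of six reacting atoms in the exo arrangement, shows a C1-C6 distance of 2.16 Å at the transition state. On this bond, the forecast of 2.12 Å for C1-C6 was 0.04 Å too short, which counts as a hit.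

The other closing contact comes out as a C3-C2 distance of 2.39 Å. The forecast of 2.55 Å for C3-C2 was 0.16 Å too long.

How far have the bonds come? A word on definitions: charges are IAO charges and bond orders are Wiberg bond orders in the IAO basis, at B3LYP-D3(BJ)/def2-SVP. By that count, C1-C6 has made 38% of its change in bond order at the transition state, and C3-C2 has made 26% of its change in bond order. As the calculation has it, the two forming bonds have made 32% of their change in bond order on average. Concerning the place of the saddle point on the path, the blind forecast that the transition state would be early holds: the transition state is early.

What remains is the height. The convention is this: unless something else is named, an energy here is an electronic energy at ωB97M-V/def2-TZVP on geometries from B3LYP-D3(BJ)/def2-SVP in the gas phase, and a barrier is counted from the separated molecules. The climb to the saddle point is computed as a 14.4 kcal/mol barrier in electronic energy above the separated molecules at ωB97M-V/def2-TZVP//B3LYP-D3(BJ)/def2-SVP in the gas phase. Against that value, the blind forecast of 17.0 kcal/mol for the barrier in electronic energy above the separated molecules at ωB97M-V/def2-TZVP//B3LYP-D3(BJ)/def2-SVP in the gas phase was 2.6 kcal/mol too high.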